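What does the step `C[Se@@:5](=[O:7])[CH2:9][CH2:1]C(F)(F)F>>C[Se:5][OH:7].FC(F)(F)[CH:1]=[CH2:9]` change at its atoms, and what correction does its reaction energy carry? The ring of five atoms in which the bonds change runs from Se5 through O7, H1, C1 and C9 back to Se5. The step drawn here, read from left to right, is a selenoxide syn elimination. The left side holds one molecule, `C[Se@@:5](=[O:7])[CH2:9][CH2:1]C(F)(F)F`, drawn with a defined configuration at Se5. In it, Se5 bears a methyl group, and C9 is the methylene end of a two-carbon chain joined to that selenium. C1 is the other carbon of the chain; it bears the trifluoromethyl group and the hydrogen H1. The right side holds two molecules. One is `C[Se:5][OH:7]`, where O7 carries the former H1 and Se5 keeps its methyl group. The other is the alkene `[CH2:9]=[CH:1]C(F)(F)F`, with the trifluoromethyl group on C1 and a methylene end at C9. H1-O7 is the new bond. H1-C1 breaks, and C9-Se5 breaks. C1-C9 rises to a double bond. Se5-O7 drops to a single bond. In this class one molecule becomes two; energies, geometries and harmonic frequencies alike come from B3LYP-D3(BJ)/def2-SVP, gas phase; both reaction energies are taken between the separate, relaxed molecules of the two sides, the reactant side's energy being taken off the product side's; each species counts as an ideal gas at 1 atm, 298.15 K. A correction of -14.7 kcal/mol leads from this step's reaction energy of 6.0 kcal/mol in electronic energy to -8.7 kcal/mol in free energy. -13.0 kcal/mol is the entropy term by itself: splitting one molecule into two trades vibration for translation and rotation; the remaining -1.7 kcal/mol of the correction comes from zero-point energy and thermal enthalpy. Across all classes, over 8,144 computed steps in which one molecule becomes two (none larger than 24 non-hydrogen atoms), the corrections have their median at -15.1 kcal/mol; -17.1 kcal/mol to -13.3 kcal/mol holds four in five; where no class is known, take 15.1 kcal/mol off the electronic reaction energy and keep a margin of 2.0 kcal/mol. The margin is too narrow for some kinds of splitting, though, which take off about 18 kcal/mol. Set apart as this class, 106 counted steps show a median correction of -15.1 kcal/mol, with -16.4 kcal/mol to -14.1 kcal/mol for four in five; the step told here stands inside that range. The class's rule gives a further step's reaction energy in free energy as its electronic reaction energy less 15.1 kcal/mol, give or take 1.3 kcal/mol (how far that range reaches from its median); the two margins come from how far the corrections scatter; the error of the level itself is in neither. For this step the count of molecules alone leads to -9.1 kcal/mol, the calculation to -8.7 kcal/mol: a gap of 0.4 kcal/mol, inside the count's margin of 2.0 kcal/mol. The class's rule yields 6.0 kcal/mol less 15.1 kcal/mol, that is -9.1 kcal/mol, and leaves 0.4 kcal/mol to the computed -8.7 kcal/mol: inside the class's margin of 1.3 kcal/mol; of the two rules neither lands nearer.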